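Two new bonds have to be made and none has to be broken in `[CH:6]#[N+:3][CH2-:5].C[C:4]#[C:1]c1cc(F)cc(F)c1>>C[C:4]1=[C:1](c2cc(F)cc(F)c2)[CH2:5][N:3]=[CH:6]1`: C6-C4 forms at one end of the reacting pair and C5-C1 forms at the other. One molecule is an open chain of three heavy atoms. C6 is a terminal carbon with one hydrogen, triple-bonded to N3, which bears a formal positive charge; N3 is singly bonded to C5, a methylene end with a formal negative charge. The chain carries no substituent beyond these hydrogens. The other molecule has a carbon-carbon triple bond between C4 and C1. A methyl group sits on C4, and C1 carries a phenyl ring with fluorine atoms at both meta positions. The two ends of the chain add across that triple bond, and C4-C1 drops to a double bond. The product has a new five-membered ring, closed through C4, C1, C5, N3 and C6; the ring holds a double bond between N3 and C6 beside the methylene carbon C5, and the formal charges are gone. Of this reaction's class 30 reactions are computed by us and summarised on a card (the numbers of one class's reactions, counted together); each is, as drawn, a 1,3-dipolar cycloaddition of a nitrile ylide to an alkyne; all of them pair a nitrile ylide with a disubstituted alkyne. A barrier counts from the complex of the two partners; all energies are electronic, at ωB97M-V/def2-TZVP//B3LYP-D3(BJ)/def2-SVP in the gas phase. With 13.1 kcal/mol as their median, eight of ten of the card's barriers fall between 10.8 kcal/mol and 16.2 kcal/mol. The card's test on itself: each member is left out in turn and given the median of the others; the mean absolute error is 1.7 kcal/mol, and 70% of the estimates lie within two kcal/mol. This reaction's own estimate, made without it, is 13.1 kcal/mol. This reaction's barrier from the calculation itself is 13.3 kcal/mol. This barrier lies inside the span in which eight of ten of the card's barriers lie. At 0.2 kcal/mol too low, the estimate's miss is smaller than the card's mean error of 1.7 kcal/mol. At the saddle point, the card has C6-C4 between 2.33 Å and 2.51 Å in eight of ten reactions and estimates 2.45 Å; calculated: 2.33 Å; the card has C5-C1 between 2.42 Å and 2.63 Å in eight of ten reactions and estimates 2.49 Å; calculated: 2.55 Å. Of the two forming bonds, estimate and calculation have the same one as the longer: C5-C1.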